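The groups on and next to the reacting atoms can be read straight from the drawing: `O=[C:1]=[C:9](OC(F)(F)F)/[CH:8]=[CH:5]\[CH:2]=[CH2:7]>>O=[C:1]1[CH2:7][CH:2]=[CH:5][CH:8]=[C:9]1OC(F)(F)F`. On the left stands an open chain of six carbons, C1, C9, C8, C5, C2 and C7 in that sequence. C1 is a ketene carbon, doubly bonded to oxygen and to C9. C9 bears the one substituent of the chain, a trifluoromethoxy group attached through its oxygen. C8, C5 and C2 carry one hydrogen each, and C7 is a methylene end with two. Double and single bonds alternate along the chain: C1-C9 double, C9-C8 single, C8-C5 double, C5-C2 single, C2-C7 double. As drawn, C9 and C2 stand cis across the C8-C5 double bond.

On the right, C7 is joined to C1, so a six-membered carbon ring closes, with C1 as its ketone carbon between C9 and the methylene C7. The bond C1-C7 forms, and it is the one new bond of the step. No bond breaks outright and no hydrogen moves: C7 is a methylene on both sides, and the carbon-oxygen double bond at C1 stays. What changes besides is the placement of the double bonds. C9-C8 rises to a double bond, and C5-C2 rises to a double bond. C1-C9 drops to a single bond, C8-C5 drops to a single bond, and C2-C7 drops to a single bond. Three carbon-carbon double bonds stand on the left and two on the right, with the new ring bond in place of the third. The trifluoromethoxy group stays on C9, which in the ring is the alkene carbon next to the ketone carbon.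

What the drawing leaves open is the height of the barrier to this closure. Each number in a solvent rests on single points at the gas-phase geometries, in electronic energy at B3LYP-D3(BJ)/def2-SVP, and is set against the gas phase; the barrier is counted from the minimum at the reactant end of the path; up to 0.5 kcal/mol counts as about the same. For this ring closure the calculation gives a barrier of 2.4 kcal/mol in the gas phase. For acetonitrile, the conductor-like model lowers the barrier by 0.8 kcal/mol; SMD lowers it by 1.1 kcal/mol. For toluene, the conductor-like model lowers the barrier by 0.4 kcal/mol; SMD lowers it by 0.7 kcal/mol: the first counts as about the same as in the gas phase. In the conductor-like model the barrier comes out about the same in acetonitrile and in toluene: 0.4 kcal/mol apart. By charge is meant the IAO charge. The labelled atoms are the six ring carbons of the product as drawn, the same six of the open chain: C1-C7 forms between two of them, C9-C8 and C5-C2 each rises to a double bond, and C1-C9, C8-C5 and C2-C7 each drops to a single bond. Signs aside, the labelled atoms bear about as much charge at the transition state as at the reactant end of the path. In every 100 steps computed alike whose labelled atoms bear about as much charge, signs aside, at the transition state, acetonitrile in the conductor-like model lowers the barrier in 51, raises it in 16 and leaves it about the same in 33: this step belongs to the 51 with the lower barrier; in SMD acetonitrile lowers this step's barrier.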